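On seeing the structures, the forecaster thought of a pairing: a methoxy group on one molecule and an acetyl group on the other. What exactly is drawn has to be settled before anything else: `CO[C:3](=[CH2:1])/[CH:7]=[CH:4]/C.CC(=O)[C:5]#[CH:8]>>CO[C:3]1=[CH:7][C@H:4](C)[CH:8]=[C:5](C(C)=O)[CH2:1]1`. The step drawn here, read from left to right, is a Diels-Alder reaction with an alkyne as the dienophile. Turning an acyl group about its bond to the alkyne carbon can give more than one saddle point, and only one of them is given here, so its barrier is not shown to be the lowest; in a check of twelve reactions of ester and ketone alkynes (b3lyp-d3bj with def2-svp, three starts each, one group turned) two or three were found, the next about as high as the lowest on ten. Partner A is `[CH2:1]=[C:3](/[CH:7]=[CH:4]/C)OC`, which bears C1, C3, C4 and C7, and partner B is `[CH:8]#[C:5]C(C)=O`, which bears C5 and C8.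

What can be read off the drawing? C3 bears the methoxy group, C4 bears a methyl group and C5 bears the acetyl group. C1-C5 and C4-C8 form, and the product holds a six-membered ring. C3-C7 rises to a double bond, and C1-C3 and C7-C4 drop to single bonds. C5-C8 is drawn triple on the left and double on the right.

The forecaster reasoned that the methoxy group on C3 would raise the highest occupied orbital of partner A. It would also put extra electron density on C1. The forecaster reasoned, mistakenly, that the acetyl group would make C5 the electrophilic end of the triple bond; that end is in fact the far carbon, C8. From that mistaken premise the forecaster concluded that C1 should pair with C5. On that pairing C1-C5 would be the shorter forming bond at the transition state, and C4-C8 would be the longer. The forecaster thought that a stiff triple bond would make partner B less reactive, and it reasoned that the pairing would offset much of this. The forecaster argued that two new bonds should release much energy. The transition state should therefore lie early.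

What has to be known first is the geometry of the saddle point. How long is the forming bond at the methylene end of partner A? The optimised structure has C1-C5 at 2.38 Å at the transition state. The forecast of 2.15 Å for C1-C5 came out 0.23 Å too short. And the forming bond at the methyl-bearing end? The same saddle point has C4-C8 at 2.13 Å. The forecast of 2.50 Å for C4-C8 came out 0.37 Å too long. What do those two distances have to be read against? The ring of the product has C1-C5 at 1.51 Å at the product end of the path and C4-C8 at 1.50 Å.

The next question is one of cost, and it needs a convention. Here the level is ωB97X-D/def2-TZVP//B3LYP-D3(BJ)/def2-SVP in the gas phase, energies are told in enthalpy and a barrier is measured from the separated molecules, save where something else is named. What is at stake over the whole step? The calculation arrives at a reaction energy of -63.9 kcal/mol between the separate, relaxed molecules of the two sides, in enthalpy at ωB97X-D/def2-TZVP//B3LYP-D3(BJ)/def2-SVP in the gas phase. And what does the climb to the saddle point ask of each molecule, and what comes back from their contact? The 17.9 kcal/mol of electronic energy to distort partner A, the 11.7 kcal/mol of electronic energy to distort partner B and the electronic interaction energy of -16.0 kcal/mol between them add up to the barrier of 13.6 kcal/mol in electronic energy above the separated molecules at B3LYP-D3(BJ)/def2-SVP in the gas phase. What does a surrounding medium do to that electronic barrier? At B3LYP-D3(BJ)/def2-SVP, in electronic energy, the SMD (solvation model based on density) continuum model of acetonitrile in place of the gas phase moves the barrier, counted from the separated molecules, by 0.8 kcal/mol: the two values count as about the same. How much does the figure depend on the method? With the saddle point and the minima on both sides kept as optimised at B3LYP-D3(BJ)/def2-SVP, the barrier in enthalpy above the separated molecules in the gas phase comes to 14.1 kcal/mol at B3LYP-D3(BJ)/def2-SVP, 17.9 kcal/mol at M06-2X/6-31G(d), 21.1 kcal/mol at ωB97M-V/def2-TZVP, 20.6 kcal/mol at ωB97X-D/6-311+G(d,p) and 21.7 kcal/mol at ωB97X-D/def2-TZVP. The blind forecast of 20.5 kcal/mol for the barrier in enthalpy above the separated molecules at ωB97X-D/def2-TZVP//B3LYP-D3(BJ)/def2-SVP in the gas phase came out 1.2 kcal/mol too low, which counts as a hit.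

What remains is the look of the transition state, and that takes a way of counting bonds and charge. Charges are IAO charges and bond orders are Wiberg bond orders in the IAO basis, at B3LYP-D3(BJ)/def2-SVP. Which pair of frontier orbitals lies closer? The gap from the HOMO of partner A to the LUMO of partner B at B3LYP-D3(BJ)/def2-SVP, 4.1 eV, is smaller than the gap from the HOMO of partner B to the LUMO of partner A at B3LYP-D3(BJ)/def2-SVP, 6.9 eV. How much charge has moved between the molecules at the saddle point? Partner A has given up 0.16 e of charge at the transition state, and partner B has taken up 0.16 e of charge at the transition state. How far have the new bonds come? The saddle point carries a C1-C5 bond order of 0.24 at the transition state and a C4-C8 bond order of 0.37. And the bonds of the old framework? Partner A shows a C3-C7 bond order of 1.28, a C1-C3 bond order of 1.49 and a C7-C4 bond order of 1.49. Partner B keeps a C5-C8 bond order of 2.44. Is there any break along the way? Along the path the bonds change in one stage. What share of the change has been made at this point? C1-C5 stands at 24% of its change in bond order at the transition state, and C4-C8 stands at 36% of its change in bond order. The two forming bonds have made 30% of their change in bond order on average. The blind forecast that the transition state would be early holds: this is an early transition state.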